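`CC(C)/[CH:8]=[S+:6]/[O-:5].CO/[CH:9]=[CH:2]/C`

Two bonds have to be made here, C8-C2 and O5-C9, and the drawing says where they go: `CC(C)/[CH:8]=[S+:6]/[O-:5].CO/[CH:9]=[CH:2]/C>>CO[C@H:9]1[O:5][S:6][C@@H:8](C(C)C)[C@@H:2]1C`. The step drawn here, read from left to right, is a 1,3-dipolar cycloaddition of a sulfine (a thiocarbonyl oxide) to an alkene. This sulfine has two forms, and this step starts from the one with the larger group on carbon across from the oxygen; its barrier and reaction energy count from that form alone. Partner A is `CC(C)/[CH:8]=[S+:6]/[O-:5]`, which bears O5, S6 and C8, and partner B is `C/[CH:2]=[CH:9]/OC`, which bears C2 and C9.

I start with what the drawing shows. C8-S6 drops to a single bond, and C2-C9 drops to a single bond. C8 carries the isopropyl group and a hydrogen, and S6 stands between C8 and O5. On partner B, C2 carries the methyl group and C9 carries the methoxy group. O5 ends up on C9, the carbon with the methoxy group, and C8 ends up on C2, the carbon with the methyl group. Closing both bonds gives a ring of five atoms: O5, S6, C8, C2 and C9.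

A few things matter to me at this point. Do the two new bonds form in one go, or in separate stages? How high is the climb, and what does bending each partner cost?

The calculation follows the exo path, and the path has a single stage. Its optimised structure has C8-C2 at 2.11 Å and O5-C9 at 2.43 Å at the transition state. For scale, the product has a C8-C2 distance of 1.55 Å at the product end of the path and an O5-C9 distance of 1.41 Å.

Charges are IAO charges and bond orders are Wiberg bond orders in the IAO basis, at B3LYP-D3(BJ)/def2-SVP. Those give a second look at the same structure, with a C8-C2 bond order of 0.44 at the transition state and an O5-C9 bond order of 0.21. Which of the two new bonds has come further? Along the path O5-C9 lags behind C8-C2. Where does that put the structure between the two ends? The two forming bonds have made 32% of their change in bond order on average at the transition state, and this is an early transition state. The two old double bonds are in transit as well, with a C8-S6 bond order of 1.27 at the transition state and a C2-C9 bond order of 1.42.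

Now the cost. What follows is electronic energy at ωB97M-V/def2-TZVP on geometries from B3LYP-D3(BJ)/def2-SVP in the gas phase, with each barrier counted from the complex of the two partners, wherever nothing else is named. The climb comes out as a 17.0 kcal/mol barrier above the complex of the two partners, in electronic energy at ωB97M-V/def2-TZVP//B3LYP-D3(BJ)/def2-SVP in the gas phase. What does it take to bend each partner into shape? The 16.2 kcal/mol of electronic energy to distort partner A, the 10.7 kcal/mol of electronic energy to distort partner B and the electronic interaction energy of -24.6 kcal/mol between them add up to the barrier of 2.3 kcal/mol in electronic energy above the separated molecules at B3LYP-D3(BJ)/def2-SVP in the gas phase. Where does the step end? It finishes with a -36.5 kcal/mol reaction energy between the minima at the two ends of the path, in electronic energy at ωB97M-V/def2-TZVP//B3LYP-D3(BJ)/def2-SVP in the gas phase. Endo and exo go by the alkene's methyl group here, and not by its ether group.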